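Given the reaction `C[C:9]1(C)[C:6](=O)[O:3][C@@H:5]1c1ccoc1>>C[C:9](C)=[CH:5]c1ccoc1.O=[C:6]=[O:3]`, state which bonds change, in what sequence, where the transition state lies and how high the barrier is.

The answer starts with the groups around the reacting atoms. The reactant `C[C:9]1(C)[C:6](=O)[O:3][C@@H:5]1c1ccoc1` holds a four-membered ring. C9 carries two methyl groups and is bound to C5 and C6. C5 carries one hydrogen and the furan ring, and it is also bound to the ring oxygen O3. C6 carries the carbonyl oxygen, and its other neighbours are O3 and C9. On the product side stand `C[C:9](C)=[CH:5]c1ccoc1`, in which C9 and C5 are joined by a double bond and the furan ring is still on C5, and carbon dioxide, `O=[C:6]=[O:3]`, which holds C6 and O3.

As drawn, from left to right, this step is a loss of carbon dioxide from a beta-lactone ([2+2] cycloreversion to an alkene).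

Read against the drawing, C9-C6 breaks and C5-O3 breaks. C9-C5 rises to a double bond, and O3-C6 rises to a double bond. All four changes belong to this one reaction, and the drawing alone leaves their sequence open.

What would one expect from these structures? The forecaster expected a path of one stage, with a single transition state and no intermediate. It also expected the two ring bonds to break unevenly. The forecaster reasoned that negative charge on O3 would be shared over the unit around C6 once C5-O3 stretched. The furyl group on C5 was thought to spread the positive charge left on that carbon. Both effects should favour the cleavage of C5-O3 ahead of C9-C6. The forecaster expected no such help for C9-C6, which should break later as the carbon dioxide departs. The forecaster argued that a clearly exothermic step with one bond advanced at the saddle point should have a central transition state. The forecaster reasoned that a four-membered ring of this type would need appreciable activation, and that the furyl group and the two methyl groups should reduce it. From this it named a figure for the barrier.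

Now the path itself, from the reactant end to the product end. Energies are given in electronic energy at B3LYP-D3(BJ)/def2-SVP in the gas phase, unless something else is named, and a barrier is counted from the minimum at the reactant end of the path. The charges are IAO charges and the bond orders are of Wiberg's kind, in the IAO basis.

The two ring bonds to watch along the climb are C9-C6 and C5-O3, the same two that have to break. 23% into the stretch of the path in which the bonds change, the electronic energy at B3LYP-D3(BJ)/def2-SVP in the gas phase stands at 21.1 kcal/mol above the minimum at the reactant end of the path; C9-C6 is 1.54 Å long (bond order 0.88), C5-O3 is 1.90 Å long (0.61).

The next thing to look for is the top of the climb. Where does the transition state lie? The transition state comes at 55% of the stretch of the path in which the bonds change. The blind forecast that the transition state would be central holds: judged by how far the bond changes have come, the transition state is central.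

How high is that top? The climb comes out as a 32.2 kcal/mol barrier in electronic energy above the minimum at the reactant end of the path at B3LYP-D3(BJ)/def2-SVP in the gas phase. Beside it stands a 39.0 kcal/mol barrier in electronic energy above the minimum at the reactant end of the path at ωB97M-V/def2-TZVP//B3LYP-D3(BJ)/def2-SVP in the gas phase. On the height, the blind forecast of 32.0 kcal/mol for the barrier in electronic energy above the minimum at the reactant end of the path at B3LYP-D3(BJ)/def2-SVP in the gas phase lies 0.2 kcal/mol under the calculated value and counts as a hit.

Do the two ring bonds change together or one after the other? C5-O3 reaches half of its change at 37% of the stretch of the path in which the bonds change; C9-C6 reaches half of its change at 64% of that stretch. As to the sequence, the blind forecast that C5-O3 would change before C9-C6 along the path holds: along the path C9-C6 lags behind C5-O3.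

How many stages does the whole path have? The forecast that the path would run in one stage holds: the path has a single stage.

What remains of the two ring bonds on the far side of the top? 98% into the stretch of the path in which the bonds change, the electronic energy at B3LYP-D3(BJ)/def2-SVP in the gas phase stands at 5.2 kcal/mol above the minimum at the reactant end of the path; C9-C6 is 2.26 Å long (bond order 0.09), C5-O3 is 2.48 Å long (0.01). The point at 98% of that stretch is not the path's end: its energy stands 22.8 kcal/mol above the minimum at the product end of the path. The calculation gives a reaction energy of -17.6 kcal/mol in electronic energy between the minima at the two ends of the path at B3LYP-D3(BJ)/def2-SVP in the gas phase.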